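`CC(=O)OC[N+:2]([BH-:5](C)C)=[CH2:1]>>CC(=O)OC[N:2]([B:5](C)C)[CH3:1]`

`COc1ccccc1[N+:2]([BH-:5](C)C)=[CH2:1]>>COc1ccccc1[N:2]([B:5](C)C)[CH3:1]`

Taken from left to right as drawn, the one reaction is a hydride shift from boron to carbon in the Lewis adduct of a borane and an imine and so is the other.

Same core in the acetoxymethyl member and the 2-methoxyphenyl member: on the left-hand side, N2 has a positive formal charge and a double bond to the methylene end C1, and it is also bonded to B5, which has a negative formal charge, two methyl groups and H5. On the right-hand side of each, neither N2 nor B5 has a formal charge, C1 is a methyl carbon on N2, and B5 has three bonds, to N2 and to two methyl carbons. New on the right: H5-C1 forms. Gone: B5-H5 breaks. C1-N2 drops to a single bond.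

The one group that is changed sits on N2, on both sides of each reaction. In the acetoxymethyl member, it is a methylene carbon on N2 that bears the oxygen of an acetate ester. In the 2-methoxyphenyl member, it is a benzene ring joined to N2 through a ring carbon, with a methoxy group on the neighbouring ring carbon. Either way, the group stands directly on an atom whose bonds change.

Reaction energies are ranked with their signs, the more negative being the lower, and not ranked at 1.0 kcal/mol or less apart; right-hand side less left-hand side, taken between the reactant and the product, each at its lowest located minimum: that is either member's reaction energy; the four reaction energies are computed at B3LYP-D3(BJ)/def2-SVP for the gas phase; the same structures, optimised at B3LYP-D3(BJ)/def2-SVP, are used for both kinds of energy, and the harmonic frequencies come from that level; in the free energies the temperature is 298.15 K and each molecule is an ideal gas at 1 atm.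

In electronic energy, -39.8 kcal/mol is computed as the reaction energy of the acetoxymethyl member, -38.0 kcal/mol as that of the 2-methoxyphenyl member: a difference of 1.8 kcal/mol, and the acetoxymethyl member lies lower.

Taken in free energy, the reaction energy is -38.1 kcal/mol in the acetoxymethyl member's case and -37.7 kcal/mol in the 2-methoxyphenyl member's; the two differ by 0.4 kcal/mol: too close to call.

On paper, the 2-methoxyphenyl member's reaction forwards and the acetoxymethyl member's backwards add up to an exchange, whose energy is the 2-methoxyphenyl member's reaction energy less the acetoxymethyl member's.

As the kind of energy changes, the acetoxymethyl member's reaction energy shifts by +1.7 kcal/mol, the 2-methoxyphenyl member's by +0.3 kcal/mol: the difference goes from +1.8 kcal/mol to +0.4 kcal/mol, a change of 1.4 kcal/mol.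

Within the class (115 counted pairs from 80 reactions), 0.6 kcal/mol is the median size of a difference's change, 2.0 kcal/mol that of a reaction energy's shift; in eight pairs out of ten the change is 1.2 kcal/mol or less; for the 79 pairs that can be ranked in electronic energy, the ranking in free energy is the same in 63, reversed in none and too close to call in 16; that count includes this pair.

For a pair of the class that was not counted, estimate the difference in free energy by the one in electronic energy; eight times out of ten the two lie within 1.2 kcal/mol; of the 79 ranked pairs the ranking survives in 63; one reaction energy alone shifts by 2.0 kcal/mol in the median, at least double the 0.6 kcal/mol of a difference; what is measured is the change of the kind of energy, not the error of the harmonic treatment.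

For this pair the rule is off by 1.4 kcal/mol, a miss outside the 1.2 kcal/mol that covers eight pairs in ten; and a ranking is possible in electronic energy (the acetoxymethyl member lower) but not in free energy.

How often such an estimate holds was counted on some computed cases of the class; for further cases it may hold less often.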